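`CC(C)(C(=O)C(F)(F)F)[C:5]#[CH:1].C[S:2][OH:4]`

How high is the barrier of the step below, and what is to be allowed for on a next step of its class?

The terminal alkyne carbon C1 bears one hydrogen, and its neighbour C5 bears a quaternary carbon that carries two methyl groups and a carbonyl group capped by a trifluoromethyl group. In the other molecule, S2 bears a methyl group and O4, and O4 bears H4. The reaction as drawn is `CC(C)(C(=O)C(F)(F)F)[C:5]#[CH:1].C[S:2][OH:4]>>CC(C)(C(=O)C(F)(F)F)[C:5](=[CH2:1])[S@:2](C)=[O:4]`. The step drawn here, read from left to right, is a syn addition of a sulfenic acid to an alkyne over five centres, giving the vinyl sulfoxide.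

The alkyne `[CH:1]#[C:5]C(C)(C)C(=O)C(F)(F)F` is also a ketone, and `C[S:2][OH:4]` is the sulfenic acid. O4-H4 breaks. H4 passes to C1, where C1-H4 forms, and S2 attaches to the inner alkyne carbon, where C5-S2 forms. C1-C5 drops to a double bond, and S2-O4 rises to a double bond. The product `[CH2:1]=[C:5]([S@:2](C)=[O:4])C(C)(C)C(=O)C(F)(F)F` has a methylene end at C1, which now bears two hydrogens, while C5 now bears S2 of a sulfoxide group, a stereocentre as drawn.

Electronic energies in the gas phase, barriers from the separated molecules; both levels on geometries from B3LYP-D3(BJ)/def2-SVP. This step's barrier reads 3.6 kcal/mol at B3LYP-D3(BJ)/def2-SVP and 10.7 kcal/mol at ωB97M-V/def2-TZVP, a move by +7.1 kcal/mol. The median move among 338 steps of its class computed alike is +6.1 kcal/mol; eight of ten moves range from +5.4 kcal/mol to +6.8 kcal/mol: this step lies over the upper end of that span. The barrier at ωB97M-V/def2-TZVP of a next step computed alike is estimated by its barrier at B3LYP-D3(BJ)/def2-SVP with the class's median added, give or take 0.7 kcal/mol: no fewer than eight of ten counted steps lay within the allowance. Taken as it is, this step's barrier at B3LYP-D3(BJ)/def2-SVP misses the one at ωB97M-V/def2-TZVP by 7.1 kcal/mol; the sum comes to 9.7 kcal/mol with the median, 1.0 kcal/mol away: outside the allowance. This step belongs to the 338 steps counted.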